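`COC(=O)[C:7]1=[CH:9]C[CH:1]=[CH:4]1.c1coc(C[CH:5]=[O:6])n1`

Six atoms, C1, C4, C7, C9, O6 and C5, make up the ring of the reacting atoms at the endo saddle point of this step: `COC(=O)[C:7]1=[CH:9]C[CH:1]=[CH:4]1.c1coc(C[CH:5]=[O:6])n1>>COC(=O)[C:7]1=[CH:4][C@H:1]2C[C@@H:9]1[O:6][C@H:5]2Cc1ncco1`. The step drawn here, read from left to right, is a hetero-Diels-Alder reaction of a diene with a heterodienophile. The first partner is a ring of five carbons that carries the ester group on C7. In it, C7-C9 and C1-C4 are drawn double, with C4-C7 single between them, and C9 and C1 are the two ends of the diene. A methylene carbon closes the ring between C9 and C1. The second partner has its reacting double bond between C5 and O6, and C5 also bears a methylene group joined to the oxazole ring. The drawn product shows that two bonds form: C1-C5 and C9-O6. C7-C9, C1-C4 and C5-O6 each drop to a single bond, and C4-C7 rises to a double bond. The ester group stays on C7, and the methylene carbon ends as a bridge between C1 and C9.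

The saddle point and the minima on both sides were optimised at B3LYP-D3(BJ)/def2-SVP; every other level here is a single point on those structures. How high is the barrier at the level of the optimisation, and what reaction energy stands beside it? What do the other levels give for these two quantities, and by how much does each barrier differ from the first? What follows is electronic energy at B3LYP-D3(BJ)/def2-SVP in the gas phase, with each barrier counted from the separated molecules, wherever nothing else is named. The calculation assigns the step a barrier of 12.3 kcal/mol above the separated molecules, in electronic energy at B3LYP-D3(BJ)/def2-SVP in the gas phase. Beside it stands a reaction energy of -12.9 kcal/mol between the separate, relaxed molecules of the two sides, in electronic energy at B3LYP-D3(BJ)/def2-SVP in the gas phase.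

What comes out when only the basis set is exchanged? That change gives a barrier of 11.1 kcal/mol above the separated molecules, in electronic energy at B3LYP-D3(BJ)/6-31G(d)//B3LYP-D3(BJ)/def2-SVP in the gas phase. The two sides are then separated by a reaction energy of -14.1 kcal/mol between the separate, relaxed molecules of the two sides, in electronic energy at B3LYP-D3(BJ)/6-31G(d)//B3LYP-D3(BJ)/def2-SVP in the gas phase. With B3LYP-D3(BJ)/def2-SVP as the reference, B3LYP-D3(BJ)/6-31G(d)//B3LYP-D3(BJ)/def2-SVP gives a barrier, counted from the separated molecules, that is 1.2 kcal/mol lower, in electronic energy in the gas phase.

Next the basis set stays and the functional is exchanged. This level gives the step a barrier of 13.6 kcal/mol above the separated molecules, in electronic energy at M06-2X/6-31G(d)//B3LYP-D3(BJ)/def2-SVP in the gas phase. Its companion is a reaction energy of -18.9 kcal/mol between the separate, relaxed molecules of the two sides, in electronic energy at M06-2X/6-31G(d)//B3LYP-D3(BJ)/def2-SVP in the gas phase. With B3LYP-D3(BJ)/def2-SVP as the reference, M06-2X/6-31G(d)//B3LYP-D3(BJ)/def2-SVP gives a barrier, counted from the separated molecules, that is 1.3 kcal/mol higher, in electronic energy in the gas phase.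

With that functional kept, a change to the triple-zeta basis set gives a barrier of 18.4 kcal/mol above the separated molecules, in electronic energy at M06-2X/def2-TZVP//B3LYP-D3(BJ)/def2-SVP in the gas phase. The two sides then stand at a reaction energy of -12.2 kcal/mol between the separate, relaxed molecules of the two sides, in electronic energy at M06-2X/def2-TZVP//B3LYP-D3(BJ)/def2-SVP in the gas phase. With B3LYP-D3(BJ)/def2-SVP as the reference, M06-2X/def2-TZVP//B3LYP-D3(BJ)/def2-SVP gives a barrier, counted from the separated molecules, that is 6.1 kcal/mol higher, in electronic energy in the gas phase.

Two further functionals share this basis set. The first yields a barrier of 13.7 kcal/mol above the separated molecules, in electronic energy at PBE0-D3(BJ)/def2-TZVP//B3LYP-D3(BJ)/def2-SVP in the gas phase, and for the two sides a reaction energy of -15.4 kcal/mol between the separate, relaxed molecules of the two sides, in electronic energy at PBE0-D3(BJ)/def2-TZVP//B3LYP-D3(BJ)/def2-SVP in the gas phase. With B3LYP-D3(BJ)/def2-SVP as the reference, PBE0-D3(BJ)/def2-TZVP//B3LYP-D3(BJ)/def2-SVP gives a barrier, counted from the separated molecules, that is 1.4 kcal/mol higher, in electronic energy in the gas phase. The second yields a barrier of 17.0 kcal/mol above the separated molecules, in electronic energy at ωB97M-V/def2-TZVP//B3LYP-D3(BJ)/def2-SVP in the gas phase, and for the two sides a reaction energy of -14.0 kcal/mol between the separate, relaxed molecules of the two sides, in electronic energy at ωB97M-V/def2-TZVP//B3LYP-D3(BJ)/def2-SVP in the gas phase. With B3LYP-D3(BJ)/def2-SVP as the reference, ωB97M-V/def2-TZVP//B3LYP-D3(BJ)/def2-SVP gives a barrier, counted from the separated molecules, that is 4.7 kcal/mol higher, in electronic energy in the gas phase.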